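The 4-nitrophenyl member, then the cyclopentyl member: `O=[N+]([O-])c1ccc([C@@H:8]([CH:4]=[CH2:9])[S:3][C:1]#[N:7])cc1>>O=[N+]([O-])c1ccc(/[CH:8]=[CH:4]/[CH2:9][N:7]=[C:1]=[S:3])cc1` and `C1CCC([C@@H:8]([CH:4]=[CH2:9])[S:3][C:1]#[N:7])C1>>C1CCC(/[CH:8]=[CH:4]/[CH2:9][N:7]=[C:1]=[S:3])C1`.

The two reactions shown share their class: either one, taken from left to right as drawn, is a [3,3]-sigmatropic rearrangement of an allylic cyanate or thiocyanate to an isocyanate or isothiocyanate.

Both members carry the same six labelled atoms, C1, S3, C4, N7, C8 and C9, and the bond changes among them are identical. Left-hand side of each: C8 is a stereocentre, and it bears S3 and a vinyl unit, with C4 attached to C8 and C9 as the terminal methylene. S3 carries C1, and C1 is triple-bonded to N7, which makes a thiocyanate group on C8. Right-hand side of each: an isothiocyanate, with S3 double-bonded to C1 and C1 double-bonded to N7. N7 sits on C9, C9 is a methylene joined to C4, and C4 is double-bonded to C8, drawn trans. C8 is no longer a stereocentre.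

New on the right: the N7-C9 bond. Gone from the left: the S3-C8 bond. C1-S3 rises to a double bond, C8-C4 rises to a double bond, C4-C9 drops to a single bond, and N7-C1 is triple on the left and double on the right.

The one group that differs is the one on C8. In the 4-nitrophenyl member it is a benzene ring joined to C8 through one ring carbon, with the nitro group further off, on the ring carbon opposite. In the cyclopentyl member it is a saturated five-membered carbon ring, also joined to C8 through one ring carbon. On both sides of each reaction the group sits directly on C8, an atom whose bonds change: on the left beside S3 and C4, on the right beside the double bond to C4.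

Either member's reaction energy is a difference between the reactant and the product, each at its lowest located minimum: right-hand side less left-hand side; only the level changes; the reaction energies stay electronic and in the gas phase; reactants and products keep the structures optimised at B3LYP-D3(BJ)/def2-SVP, at whichever level their energy is computed; which member has the lower, that is the more negative, reaction energy is said only for differences above 1.0 kcal/mol.

At B3LYP-D3(BJ)/def2-SVP, -18.2 kcal/mol is computed as the reaction energy of the 4-nitrophenyl member, -12.3 kcal/mol as that of the cyclopentyl member; the 4-nitrophenyl member's reaction energy is the lower of the two, by 5.9 kcal/mol.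

The reaction energies at B3LYP-D3(BJ)/def2-TZVP are -13.1 kcal/mol (the 4-nitrophenyl member) and -8.1 kcal/mol (the cyclopentyl member); the 4-nitrophenyl member's reaction energy is the lower of the two, by 5.0 kcal/mol.

On paper, the cyclopentyl member's reaction forwards and the 4-nitrophenyl member's backwards add up to an exchange, whose energy is the cyclopentyl member's reaction energy less the 4-nitrophenyl member's.

Between B3LYP-D3(BJ)/def2-SVP and B3LYP-D3(BJ)/def2-TZVP the shifts in reaction energy are +5.1 kcal/mol for the 4-nitrophenyl member, +4.2 kcal/mol for the cyclopentyl member; the difference was +5.9 kcal/mol and becomes +5.0 kcal/mol: a change of 0.9 kcal/mol.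

The count for this class covers 206 pairs built from 148 reactions: one reaction energy shifts by 2.3 kcal/mol and a pair's difference by 0.4 kcal/mol (median sizes); in eight pairs out of ten the difference changes by 0.8 kcal/mol at most; ranking is possible at B3LYP-D3(BJ)/def2-SVP for 152 pairs: at B3LYP-D3(BJ)/def2-TZVP the ranking comes out the same in 145, opposite in none, too close to call in 7; that count includes this pair.

If a further pair from the class is to be judged, no correction is applied: the difference at B3LYP-D3(BJ)/def2-SVP is taken over at B3LYP-D3(BJ)/def2-TZVP, and eight times out of ten that misses by 0.8 kcal/mol or less; in 145 of the 152 ranked pairs the lower member stays the same; single reaction energies are shifted at least twice as much, 2.3 kcal/mol against 0.4 kcal/mol in the median; whether either level is right in itself, these counts do not say.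

Held against that rule, this pair's difference changes by 0.9 kcal/mol, outside the rule's 0.8 kcal/mol; the 4-nitrophenyl member stays the lower member, at B3LYP-D3(BJ)/def2-SVP and at B3LYP-D3(BJ)/def2-TZVP.

How often such an estimate holds was counted on some computed cases of the class; for further cases it may hold less often.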